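`COC(=O)O[C:1]1=[C:3](C(F)(F)F)[CH2:4][O:9][C:5](=O)[CH2:6]1>>COC(=O)O[C:1]([C:3](C(F)(F)F)=[CH2:4])=[CH2:6].O=[C:5]=[O:9]`

`N#CC[C:1]1=[C:3](C(F)(F)F)[CH2:4][O:9][C:5](=O)[CH2:6]1>>N#CC[C:1]([C:3](C(F)(F)F)=[CH2:4])=[CH2:6].O=[C:5]=[O:9]`

The two reactions shown share their class: either one, taken from left to right as drawn, is a retro-hetero-Diels-Alder loss of carbon dioxide from a 3,6-dihydro-2-pyranone to a diene.

One group separates the two structures: the substituent on C1 is a methoxycarbonyloxy group in the methoxycarbonyloxy member and a cyanomethyl group in the cyanomethyl member. On the left-hand side of each reaction stands a single molecule, a six-membered ring holding one ring oxygen and one carbonyl carbon. In ring order its atoms are C1, C3, C4, O9, C5 and C6, with a double bond between C1 and C3. On the right-hand side stand two molecules, a diene and carbon dioxide. The carbon dioxide is made up of C5, O9 and the carbonyl oxygen; the diene is the carbon chain C6, C1, C3, C4. In both members C6-C5 breaks and C4-O9 breaks. No atoms are joined on the right-hand side that are unjoined on the left-hand side. C6-C1 rises to a double bond, C3-C4 rises to a double bond, and O9-C5 rises to a double bond. C1-C3 drops to a single bond. In the methoxycarbonyloxy member an oxygen atom ties the group to C1; in the cyanomethyl member a methylene carbon does. On both sides the group stands directly on C1, an atom whose bonds change, with C3 and C6 as its neighbours.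

Gas phase and electronic energy are common to the four reaction energies; right-hand side less left-hand side, taken between the separate, relaxed molecules of the two sides: that is either member's reaction energy; a difference of 1.0 kcal/mol or less is too close to call; above that, the lower reaction energy is the more negative or less positive one; the four numbers rest on the structures optimised at B3LYP-D3(BJ)/def2-SVP.

The reaction energies at M06-2X/def2-TZVP are 0.8 kcal/mol (the methoxycarbonyloxy member) and -0.5 kcal/mol (the cyanomethyl member); the two differ by 1.3 kcal/mol, with the cyanomethyl member the lower.

The methoxycarbonyloxy member has a reaction energy of 2.0 kcal/mol at ωB97M-V/def2-TZVP, the cyanomethyl member one of 0.3 kcal/mol; the cyanomethyl member's reaction energy is the lower of the two, by 1.7 kcal/mol.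

On paper, the cyanomethyl member's reaction forwards and the methoxycarbonyloxy member's backwards add up to an exchange, whose energy is the cyanomethyl member's reaction energy less the methoxycarbonyloxy member's.

Putting ωB97M-V/def2-TZVP in place of M06-2X/def2-TZVP shifts the methoxycarbonyloxy member's reaction energy by +1.2 kcal/mol and the cyanomethyl member's by +0.8 kcal/mol; the difference was -1.3 kcal/mol and becomes -1.7 kcal/mol: a change of 0.4 kcal/mol.

The count for this class covers 387 pairs built from 306 reactions: 0.3 kcal/mol is the median size of a difference's change, 0.3 kcal/mol that of a reaction energy's shift; in eight pairs out of ten the change is 0.6 kcal/mol or less; 272 pairs can be ranked at M06-2X/def2-TZVP, and at ωB97M-V/def2-TZVP the ranking is unchanged in 255, reversed in none and lost, as too close, in 17; that count includes this pair.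

If the pair is a new one of this class, the difference at ωB97M-V/def2-TZVP can be put equal to the one at M06-2X/def2-TZVP, a rule that is off by 0.6 kcal/mol or less eight times out of ten; in 255 of the 272 ranked pairs the lower member stays the same; here the difference is no steadier than a single reaction energy, whose median shift is 0.3 kcal/mol against 0.3 kcal/mol; the counts compare one setting with the other and give no verdict on either level.

This pair: a change of 0.4 kcal/mol in the difference, within the 0.6 kcal/mol that covers eight pairs in ten; and the cyanomethyl member keeps the lower reaction energy from M06-2X/def2-TZVP to ωB97M-V/def2-TZVP.

How often such an estimate holds was counted on some computed cases of the class; for further cases it may hold less often.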